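`C[C:9]1=[C:3](C)[CH2:8][N:4]=[N:5][CH2:7]1>>C[C:9]([C:3](C)=[CH2:8])=[CH2:7].[N:4]#[N:5]`

`C[C:9]1=[C:3](F)[CH2:8][N:4]=[N:5][CH2:7]1>>C[C:9]([C:3](F)=[CH2:8])=[CH2:7].[N:4]#[N:5]`

As drawn, from left to right, either reaction is a retro-Diels-Alder loss of dinitrogen from a 3,6-dihydropyridazine to a diene.

Common to the methyl member and the fluoro member is a six-membered ring that holds two adjacent nitrogen atoms joined by a double bond and, across from them, a carbon-carbon double bond. The nitrogen atoms N4 and N5 are tied to the methylene carbons C8 and C7, and these to the alkene carbons C3 and C9; C9 carries a methyl group in both. In each reaction C8-N4 and C7-N5 break, and no new pair of atoms is joined. C3-C9 drops to a single bond, C8-C3 and C9-C7 rise to double bonds, and N5-N4 becomes a triple bond. The one change is the group on C3: a methyl group in the methyl member, a fluorine atom in the fluoro member. C3 keeps all its neighbours and stands next to C8, which parts from N4. The products are dinitrogen and a diene, with that same group on C3 and the methyl group on C9.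

Gaps of 1.0 kcal/mol or less are left uncalled; both kinds of energy are computed on one set of geometries, optimised at B3LYP-D3(BJ)/def2-SVP, with the harmonic frequencies from there; both members' barriers are counted from the reactant at its lowest located minimum; the barriers are given at B3LYP-D3(BJ)/def2-SVP, in the gas phase, all of them; a free energy here means 298.15 K and an ideal gas at 1 atm for every molecule.

The methyl member comes to a barrier of 12.0 kcal/mol in electronic energy, the fluoro member to one of 10.7 kcal/mol; the fluoro member's is the lower by 1.3 kcal/mol.

The barriers in free energy are 10.1 kcal/mol for the methyl member and 8.1 kcal/mol for the fluoro member: the two lie 2.0 kcal/mol apart, and the fluoro member has the lower barrier.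

With the change of the kind of energy the methyl member's barrier moves by -1.9 kcal/mol and the fluoro member's by -2.6 kcal/mol; the gap between the two, counted as the fluoro member's barrier less the methyl member's, changes from -1.3 kcal/mol to -2.0 kcal/mol, by 0.7 kcal/mol.

Across 315 counted pairs of 253 reactions in this class, barriers move by 1.8 kcal/mol in the median, gaps by 0.4 kcal/mol, each taken without its sign; in eight of ten pairs the gap moves by 0.7 kcal/mol at most; of the 144 pairs whose gap is called in electronic energy, the order in free energy is the same in 120, the reverse in none and too close to call in 24; the count takes in this pair too.

If a further pair of this class is in question, the gap in free energy is estimated as the gap in electronic energy, plus or minus 0.7 kcal/mol in eight cases of ten; against a gap's 0.4 kcal/mol, a barrier's own median move is 1.8 kcal/mol: twice as much or more; how true the harmonic treatment is lies outside these numbers.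

This pair's gap moves by 0.7 kcal/mol, within the allowance of 0.7 kcal/mol; and the order stands: the lower barrier is the fluoro member's in electronic energy and in free energy.

How often such an estimate holds was counted on some computed cases of the class; for further cases it may hold less often.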